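Let us begin with what the forecaster could see: the structures, the bonds that change, the level and the medium. It could see no number of the calculation.

We write the step on the board as `O=C[C@H:8](F)[CH2:1][O:5][CH:6]=[O:9]>>[OH:9][CH:6]=[O:5].O=C[C:8](F)=[CH2:1]`. As drawn, from left to right, this step is an ester pyrolysis (syn elimination of an acid from a carboxylic or carbonic ester). On the left stands the ester `[O:9]=[CH:6][O:5][CH2:1][C@@H:8](F)C=O`. C1 carries O5, C6 links O5 to the carbonyl oxygen O9, and C8 bears the fluorine, the aldehyde group and H8. C1 and C8 are bonded to each other. On the right stand `[O:5]=[CH:6][OH:9]` and `[CH2:1]=[C:8](F)C=O`. Reading across, H8-O9 forms, while H8-C8 and C1-O5 break. C8-C1 rises to a double bond, O5-C6 rises to a double bond and C6-O9 drops to a single bond. The reacting atoms O9, C6, O5, C1, C8 and H8 form a ring of six atoms at the transition state.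

The forecaster pictured O9 reaching back for H8 as C1-O5 stretches. The forecaster argued that the aldehyde group and the fluorine should loosen H8 by withdrawing electrons. It reasoned that the aldehyde group should also conjugate with the forming double bond and help the transition state in part. Against this it thought that the fluorine would make the skeleton reluctant to carry the partial positive charge expected on C1. The forecaster concluded that these effects should partly cancel. It judged that the conjugating aldehyde group should trim the barrier slightly. The forecaster expected H8 to stand between C8 and O9 with H8-C8 lengthened and H8-O9 contracted. The forecaster reasoned that making and breaking should be balanced at the saddle point, and that the transition state would be central.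

Now we turn to the height of the climb. Energies are given in electronic energy with zero-point energy at ωB97M-V/def2-TZVP//B3LYP-D3(BJ)/def2-SVP in the gas phase and a barrier is counted from the reactant at its lowest located minimum, unless something else is named. From `O=COC[C@@H](F)C=O` the calculation arrives at a barrier that comes to 41.5 kcal/mol in electronic energy with zero-point energy above the reactant at its lowest located minimum at ωB97M-V/def2-TZVP//B3LYP-D3(BJ)/def2-SVP in the gas phase. The blind forecast of 42.0 kcal/mol for the barrier in electronic energy with zero-point energy above the reactant at its lowest located minimum at ωB97M-V/def2-TZVP//B3LYP-D3(BJ)/def2-SVP in the gas phase turned out 0.5 kcal/mol too high, which counts as a hit. Between the two sides of the equation we have a reaction energy of 8.9 kcal/mol in electronic energy with zero-point energy between the separate, relaxed molecules of the two sides at ωB97M-V/def2-TZVP//B3LYP-D3(BJ)/def2-SVP in the gas phase.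

What about the path itself? Along the path the bonds change in one stage. The saddle point has a single imaginary frequency of 1121i cm-1. Of the stretching of the three forming and breaking bonds in the imaginary mode, H8-C8 makes up 55%. Of the stretching of the three forming and breaking bonds in the imaginary mode, C1-O5 makes up 3%.

Let us take the bond to hydrogen on the carbon side. The reactant has H8-C8 measuring 1.11 Å at the reactant end of the path, and the optimised saddle point has H8-C8 measuring 1.51 Å at the transition state. The forecast of 1.35 Å for H8-C8 turned out 0.16 Å too short.

On the oxygen side we write down H8-O9 measuring 0.99 Å at the product end of the path, and beside it H8-O9 measuring 1.14 Å at the transition state. The forecast of 1.25 Å for H8-O9 turned out 0.11 Å too long.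

The carbon-oxygen bond on the board has C1-O5 measuring 1.43 Å at the reactant end of the path, and then C1-O5 measuring 1.77 Å at the transition state.

How far has each bond come? The charges are IAO charges and the bond orders are of Wiberg's kind, in the IAO basis, at B3LYP-D3(BJ)/def2-SVP. The saddle point carries an H8-C8 bond order of 0.30 at the transition state, an H8-O9 bond order of 0.52 and a C1-O5 bond order of 0.54. Around the ring we also note a C8-C1 bond order of 1.22, an O5-C6 bond order of 1.48 and a C6-O9 bond order of 1.43. H8 carries a charge of 0.16 e on H8 at the reactant end of the path, and then a charge of 0.31 e on H8 at the transition state. For its carbon partner we have a charge of 0.13 e on C8 at the reactant end of the path, and then a charge of 0.01 e on C8 at the transition state.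

We put the progress of the bonds on the board one by one. H8-O9 has covered 69% of the way to its product bond order. H8-C8 has covered 67% of the way to its product bond order. C1-O5 has covered 43% of the way to its product bond order. On average the three forming and breaking bonds stand at 60% of their change in bond order.

For the look of the saddle point, the blind forecast that the transition state would be central holds: the saddle point is central.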